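Before any energy is quoted, what do the drawings alone say? The furan `N#C[c:8]1[cH:2][cH:5]o[cH:1]1` carries a cyano group on C8, and C8 lies between C1 and C2 in a five-membered ring whose oxygen joins C1 and C5. The alkene `[CH2:9]=[CH:7]C(N)=O` carries a primary amide group on C7, while C9 is an unsubstituted methylene end. In the product `N#C[C:8]1=[CH:2][C@H:5]2[CH2:9][C@@H:7](C(N)=O)[C@@H:1]1O2` C1-C7 forms and C5-C9 forms, so the oxygen becomes a bridge. C2-C8 rises to a double bond and still bears the cyano group, while C1-C8, C2-C5 and C7-C9 drop to single bonds. At the transition state the reacting atoms form a ring of six atoms, in the endo arrangement, with the amide carbonyl group s-cis to the reacting C7-C9 double bond.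

How high should the climb be? The forecaster reasoned that the cyano group would pull electron density out of the furan, and that the amide would leave the alkene short of electrons as well. It reasoned that such a poorly paired couple should react with more difficulty than the bare furan would. The forecaster thought that the furan would also have to give up its cyclic stabilisation on the way up. It expected the endo approach to give some of this back. For the reaction energy the forecaster argued that the two new single bonds should outweigh that same loss, so that the product should lie below the reactants.

A number means nothing until its convention is fixed: what follows is electronic energy at ωB97M-V/def2-TZVP on geometries from B3LYP-D3(BJ)/def2-SVP in the gas phase wherever nothing else is named, with each barrier counted from the separated molecules. For this saddle point the calculation gives a barrier in electronic energy above the separated molecules at ωB97M-V/def2-TZVP//B3LYP-D3(BJ)/def2-SVP in the gas phase that comes to 18.6 kcal/mol. On the height, the blind forecast of 23.5 kcal/mol for the barrier in electronic energy above the separated molecules at ωB97M-V/def2-TZVP//B3LYP-D3(BJ)/def2-SVP in the gas phase was 4.9 kcal/mol too high. The other side of the step has a reaction energy of -15.1 kcal/mol in electronic energy between the separate, relaxed molecules of the two sides at ωB97M-V/def2-TZVP//B3LYP-D3(BJ)/def2-SVP in the gas phase. The blind forecast of -13.0 kcal/mol for the reaction energy in electronic energy between the separate, relaxed molecules of the two sides at ωB97M-V/def2-TZVP//B3LYP-D3(BJ)/def2-SVP in the gas phase was 2.1 kcal/mol too high.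

Is that the only figure that may be called the barrier? What does vibration at absolute zero change? Here going from electronic energy to electronic energy with zero-point energy at B3LYP-D3(BJ)/def2-SVP in the gas phase raises the barrier, counted from the separated molecules, by 1.4 kcal/mol. And the thermal terms? As computed, going from electronic energy to enthalpy at B3LYP-D3(BJ)/def2-SVP in the gas phase moves the barrier, counted from the separated molecules, by 0.6 kcal/mol, which counts as about the same. The next kind to ask about is free energy, where the same saddle point has a barrier in free energy (harmonic, 1 atm) above the separated molecules at ωB97M-V/def2-TZVP//B3LYP-D3(BJ)/def2-SVP in the gas phase that comes to 33.1 kcal/mol. How are the softest vibrations to be counted? In the treatment after Grimme each vibration's entropy is placed between that of a harmonic oscillator and that of a free rotor, the closer to the rotor the softer the vibration, while zero-point energy and enthalpy stay harmonic. Handled that way, the result is a barrier in free energy (low modes after Grimme, 1 atm) above the separated molecules at ωB97M-V/def2-TZVP//B3LYP-D3(BJ)/def2-SVP in the gas phase that comes to 33.7 kcal/mol. Which standard state is meant remains to be asked, and with the other one the answer is a barrier in free energy (low modes after Grimme, 1 M) above the separated molecules at ωB97M-V/def2-TZVP//B3LYP-D3(BJ)/def2-SVP in the gas phase that comes to 31.8 kcal/mol.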